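`N[C:8](=O)[CH2:3]/[C:6](N)=[CH:5]\O`

Four carbon atoms make up the ring in which the bonds change: C8, C3, C6 and C5. In the reactant `N[C:8](=O)[CH2:3]/[C:6](N)=[CH:5]\O` three of them form a chain, C3, C6, C5, and the amide carbon C8 hangs on the methylene carbon C3.

What has to happen to reach `N[C:8](=O)[CH:5](O)[C:6](N)=[CH2:3]`? The amide group changes its place from one end of the three-carbon chain to the other. C3-C8 breaks and C8-C5 forms. The double bond changes sides as well: C6-C5 drops to a single bond, and C3-C6 rises to a double bond.

Which groups sit on the reacting atoms? C8 carries a carbonyl oxygen and an amino group. C5 bears the hydroxyl group, C6 a second amino group, and C3 only hydrogen atoms. C6 keeps both of its ring neighbours and stands opposite C8 in the four-membered ring.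

How close is the amide carbon to each of its two partners at the saddle point? In the calculation, C8-C5 at the transition state, 1.72 Å, and C3-C8, 1.72 Å, are about the same.

Do equal distances mean equal shares of change? For that question, bond orders are Wiberg bond orders in the IAO basis and charges are IAO charges, at B3LYP-D3(BJ)/def2-SVP on the data set's geometries. The calculation gives C8-C5 with a bond order of 0.70 at the transition state and C3-C8 with a bond order of 0.71. On how far each has come: C8-C5 has made 76% of its change in bond order, and C3-C8 has made 27% of its change in bond order. In the calculation, C8-C5 is further along than C3-C8 at the transition state.

What has become of the three-carbon chain while C8 is held between its ends? The calculation finds C3-C6 with a bond order of 1.12 at the transition state and C6-C5 with a bond order of 1.04.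

Where does the charge sit on the atoms that exchange the amide group? The calculation puts C8 with a charge of 0.38 e, C3 with a charge of -0.36 e and C5 with a charge of 0.01 e.

Which side does the saddle point look like? Averaged, the two forming and breaking bonds have made 51% of their change in bond order on average, and by this measure the saddle point is central.

How high is the barrier for a shift through a ring of four atoms? For the energies, the level is B3LYP-D3/TZVP in the gas phase and the energies are given in electronic energy, unless something else is named; a barrier is counted from the reactant as the data set optimised it on its own. The saddle point and the energies, at B3LYP-D3/TZVP, come from the RGD1 data set, which assigned the saddle point to this reaction with a trained classifier and reports no path followed from it at a DFT level; ours, on the data set's geometries, are the bond orders and charges, at B3LYP-D3(BJ)/def2-SVP. The calculation yields a barrier in electronic energy at B3LYP-D3/TZVP in the gas phase (above the reactant as the data set optimised it on its own) that comes to 62.3 kcal/mol.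

How do the two sides compare? The calculation gives a -3.0 kcal/mol reaction energy in electronic energy at B3LYP-D3/TZVP in the gas phase (between the molecules of the two sides, each as the data set optimised it on its own).

And the way back? For the back reaction the calculation gives a reverse barrier in electronic energy at B3LYP-D3/TZVP in the gas phase (above the product as the data set optimised it on its own) that comes to 65.3 kcal/mol.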